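`CC(=O)c1ccc([C@H:8]2[CH:6]=[CH:9][CH2:1][O:4][S@@:3]2=O)cc1>>CC(=O)c1ccc(/[CH:8]=[CH:6]/[CH:9]=[CH2:1])cc1.O=[S:3]=[O:4]`

`O=[S@@:3]1[O:4][CH2:1][CH:9]=[CH:6][C@H:8]1C1CCC1>>O=[S:3]=[O:4].C1CC(/[CH:8]=[CH:6]/[CH:9]=[CH2:1])C1`

One class holds both reactions shown: taken from left to right as drawn, either one is a retro-hetero-Diels-Alder loss of sulfur dioxide from a sultine to a diene.

In both the 4-acetylphenyl member and the cyclobutyl member, the left-hand side is a single six-membered ring of the atoms C8, C6, C9, C1, O4 and S3. A double bond joins C6 and C9 in this ring, and S3 carries an unlabelled oxygen by a double bond besides its ring bonds to O4 and C8. The right-hand side of each reaction holds two separate molecules: sulfur dioxide, made up of S3, O4 and that unlabelled oxygen, and an open-chain diene with the carbon sequence C8, C6, C9, C1. Two bonds of the ring break, C8-S3 and C1-O4, and the ring is gone with them. C8-C6 rises to a double bond, C9-C1 rises to a double bond, O4-S3 rises to a double bond, and C6-C9 drops to a single bond.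

The one group that is changed stands on C8: a 4-acetylphenyl group in the 4-acetylphenyl member, a cyclobutyl group in the cyclobutyl member. On the left-hand side it is bonded directly to C8, the ring atom that also carries S3. On the right-hand side it is bonded to C8 again, at the end of the diene opposite C1. The atom bonded to C8 is a carbon of a benzene ring in the first group, with the acetyl group at the para position of that ring, and a carbon of a four-membered ring in the second.

What is compared throughout is the electronic reaction energy in the gas phase; a difference of 1.0 kcal/mol or less is too close to call; above that, the lower reaction energy is the more negative or less positive one; the same structures, those optimised at B3LYP-D3(BJ)/def2-SVP, are used at both levels; a reaction energy is, for both members, the difference between the separate, relaxed molecules of the two sides, left-hand side subtracted from right-hand side.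

The 4-acetylphenyl member has a reaction energy of 7.4 kcal/mol at M06-2X/def2-TZVP, the cyclobutyl member one of 10.7 kcal/mol; the two differ by 3.3 kcal/mol, with the 4-acetylphenyl member the lower.

At ωB97M-V/def2-TZVP the reaction energy of the 4-acetylphenyl member is 6.0 kcal/mol and that of the cyclobutyl member 8.5 kcal/mol; the difference comes to 2.5 kcal/mol, and the lower value belongs to the 4-acetylphenyl member.

The cyclobutyl member's reaction energy less the 4-acetylphenyl member's equals the energy of an exchange on paper, in which the cyclobutyl member's reaction runs forwards and the 4-acetylphenyl member's backwards.

On going from M06-2X/def2-TZVP to ωB97M-V/def2-TZVP the reaction energy of the 4-acetylphenyl member shifts by -1.4 kcal/mol, the one of the cyclobutyl member by -2.2 kcal/mol; the difference between the two changes by 0.8 kcal/mol, from +3.3 kcal/mol to +2.5 kcal/mol.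

From 266 reactions of this class 306 pairs were formed and counted: a reaction energy shifts by 1.9 kcal/mol in the median, a difference by 0.2 kcal/mol (sizes only); eight in ten differences change by 0.7 kcal/mol at most; for the 133 pairs that can be ranked at M06-2X/def2-TZVP, the ranking at ωB97M-V/def2-TZVP is the same in 118, reversed in none and too close to call in 15; the pairs counted for the class include this pair.

For a pair of the class that was not counted, take the difference as it stands at M06-2X/def2-TZVP and use that value at ωB97M-V/def2-TZVP: eight pairs out of ten stay within 0.7 kcal/mol; in 118 of the 133 ranked pairs the lower member stays the same; for a single reaction energy the median shift is 1.9 kcal/mol: at least twice a difference's 0.2 kcal/mol; agreement between the two settings is counted; the accuracy of either level is a separate matter.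

For this pair the rule is off by 0.8 kcal/mol, a miss outside the 0.7 kcal/mol that covers eight pairs in ten; the ranking is the same both times: the 4-acetylphenyl member lies lower at M06-2X/def2-TZVP and at ωB97M-V/def2-TZVP.

How often such an estimate holds was counted on some computed cases of the class; for further cases it may hold less often.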